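What sits around the reacting atoms? You can read it straight off the drawing: `N#Cc1ccc(N2C[C:3](=[O+:7][O-:5])C2)cc1>>N#Cc1ccc(N2C[C:3]3(C2)[O:7][O:5]3)cc1`. The reactant holds a four-membered ring of three carbons and one nitrogen, and that nitrogen carries a benzene ring with a cyano group at its para position. C3 is joined to two methylene groups, and each of these is joined to the nitrogen. C3 is also double-bonded to O7, which bears the positive formal charge, and O7 is bonded to O5, which bears the negative one.

As drawn, from left to right, this step is a closure of a carbonyl oxide to a dioxirane.

What has to change? C3-O5 forms, and C3-O7 drops to a single bond. The product holds a new three-membered ring of one carbon and two oxygens, attached to the four-membered ring through a shared carbon.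

For what comes, bond orders are Wiberg bond orders in the IAO basis and charges are IAO charges. How long is the new bond once the ring has closed? The optimised structure has C3-O5 at 1.37 Å at the product end of the path. And at the saddle point? The calculation locates a structure with a single imaginary frequency of 468i cm-1 and C3-O5 at 1.97 Å at the transition state. How far have the two bonds moved there? You find C3-O5 with a bond order of 0.38 and C3-O7 with a bond order of 1.42. C3-O5 has made 10% of its change in bond order. This is an early transition state.

What happens to the charges on the two atoms that are joining? The path starts from 0.31 e on C3 at the reactant end of the path and -0.44 e on O5. Next come 0.43 e on C3 at the transition state and -0.41 e on O5.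

Now, how high is the climb? Energies are given in electronic energy at B3LYP-D3(BJ)/def2-SVP in the gas phase and a barrier is counted from the minimum at the reactant end of the path, unless something else is named. The path has a single stage. Its one summit stands at a 19.0 kcal/mol barrier in electronic energy above the minimum at the reactant end of the path at B3LYP-D3(BJ)/def2-SVP in the gas phase. And where does the step end? The calculation arrives at a reaction energy that comes to -25.5 kcal/mol in electronic energy between the minima at the two ends of the path at B3LYP-D3(BJ)/def2-SVP in the gas phase.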